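`C[C:9]1=[CH:7][C@H:8]2[C:10](=O)[O:3][C@@H:5]1[CH:2]=[C:11]2C(F)(F)F>>C[c:9]1[cH:7][cH:8][c:11](C(F)(F)F)[cH:2][cH:5]1.O=[C:10]=[O:3]`

`C[C:9]1=[CH:7][C@H:8]2[C:10](=O)[O:3][C@@H:5]1[CH:2]=[C:11]2c1ccccn1>>C[c:9]1[cH:7][cH:8][c:11](-c2ccccn2)[cH:2][cH:5]1.O=[C:10]=[O:3]`

The pair shown is made of two reactions of a single class: from left to right as drawn, a retro-Diels-Alder loss of carbon dioxide from the bicyclic adduct of a 2-pyrone and an alkyne each time.

Single change between the two structures: the group on C11, a trifluoromethyl group in the trifluoromethyl member and a 2-pyridyl group in the 2-pyridyl member.

Left-hand side: one bicyclic molecule. Its bridgeheads are C8 and C5, joined by three two-atom bridges: C7 and C9 with a double bond between them, C11 and C2 with a double bond between them, and the ester bridge of C10 and O3.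

Right-hand side: two molecules. One is a benzene ring built from C9, C7, C8, C11, C2 and C5, carrying the group. The other is carbon dioxide, holding C10 and O3.

Two bonds are gone: C8-C10 and C5-O3. No bond joins atoms that were unbonded on the left. O3-C10 rises to a double bond in carbon dioxide. C8-C7, C8-C11, C9-C5 and C5-C2, single on the left, gain double-bond character as bonds of the benzene ring. C7-C9 and C11-C2, double on the left, are plain benzene ring bonds on the right.

The group sits on C11 on both sides. C11 is itself an atom with changed ring bonds, C8-C11 and C11-C2. It is bonded to C8, so the group stands on the neighbour of C8, one end of the broken C8-C10. C2 lies between C11 and C5, the carbon end of the broken C5-O3.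

The four numbers rest on the structures optimised in the gas phase; the four reaction energies are electronic energies, computed at B3LYP-D3(BJ)/def2-SVP; a difference of 1.0 kcal/mol or less is too close to call; above that, the lower reaction energy is the more negative or less positive one; a reaction energy is, for both members, the difference between the separate, relaxed molecules of the two sides, left-hand side subtracted from right-hand side.

The trifluoromethyl member has a reaction energy of -47.0 kcal/mol in the gas phase, the 2-pyridyl member one of -44.7 kcal/mol: a difference of 2.3 kcal/mol, and the trifluoromethyl member lies lower.

The trifluoromethyl member's reaction energy in a conductor-like polarizable continuum model of toluene amounts to -45.3 kcal/mol, the 2-pyridyl member's to -43.0 kcal/mol; the trifluoromethyl member's reaction energy is the lower of the two, by 2.3 kcal/mol.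

The difference, the 2-pyridyl member's reaction energy less the trifluoromethyl member's, is itself a reaction energy: that of a formal exchange, the 2-pyridyl member's reaction run forwards and the trifluoromethyl member's run backwards.

The shifts from the gas phase to the conductor-like model of toluene are +1.7 kcal/mol (the trifluoromethyl member) and +1.7 kcal/mol (the 2-pyridyl member); the difference is +2.3 kcal/mol both times: unchanged to the tenth.

From 245 reactions of this class 326 pairs were formed and counted: a reaction energy shifts by 1.6 kcal/mol in the median, a difference by 0.1 kcal/mol (sizes only); eight in ten differences change by 0.3 kcal/mol at most; a lower member can be named in the gas phase in 247 pairs: in the conductor-like model of toluene the same member is lower in 239, the other in none, and the call is too close in 8; this pair is part of that count.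

If the pair is a new one of this class, take the difference in the conductor-like model of toluene to be its value in the gas phase: within 0.3 kcal/mol of that value eight times out of ten; of the 247 ranked pairs the ranking survives in 239; single reaction energies are shifted at least twice as much, 1.6 kcal/mol against 0.1 kcal/mol in the median; agreement between the two settings is counted; the accuracy of the continuum model is a separate matter.

The rule holds exactly here: the difference is the same to the tenth at both settings; in the gas phase as in the conductor-like model of toluene, the lower reaction energy belongs to the trifluoromethyl member.

How often such an estimate holds was counted on some computed cases of the class; for further cases it may hold less often.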